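The bonds to be made and broken can be read from `FC(F)[C:4]#[N+:7][S-:8].C[C:9](C)=[CH:6]C=O>>C[C:9]1(C)[S:8][N:7]=[C:4](C(F)F)[C@H:6]1C=O`. C4-C6 and S8-C9 are the new bonds. C6-C9 drops to a single bond, and C4-N7 drops to a double bond. On the left, C4, N7 and S8 form a chain of three atoms: C4 bears the difluoromethyl group, N7 carries a formal positive charge and S8 a formal negative charge. The second molecule offers two carbons, C9 with its two methyl groups and C6 with the formyl group. S8 ends up on C9 and C4 on C6, so C9, S8, N7, C4 and C6 make up the five-membered ring of the product, in which neither N7 nor S8 carries a formal charge. The step drawn here, read from left to right, is a 1,3-dipolar cycloaddition of a nitrile sulfide to an alkene.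

The saddle point of this step, with the formyl C=O s-trans to the reacting C6-C9 double bond, and the minima on both sides were optimised at B3LYP-D3(BJ)/def2-SVP in the gas phase; every other level here is a single point on those geometries. How high does the saddle point stand, and what is the height from the complex that the two molecules form? How far do these numbers differ from level to level, and what of the reaction energy? For the energies, barriers are counted from the separated molecules; unless something else is named they are given in electronic energy, in the gas phase, at B3LYP-D3(BJ)/def2-SVP.

The calculation assigns the step a 1.3 kcal/mol barrier in electronic energy above the separated molecules at B3LYP-D3(BJ)/def2-SVP in the gas phase. The same saddle point has a 13.6 kcal/mol barrier in electronic energy above the complex of the two partners at B3LYP-D3(BJ)/def2-SVP in the gas phase. Counted from the complex of the two partners the barrier in electronic energy at B3LYP-D3(BJ)/def2-SVP in the gas phase is 12.3 kcal/mol higher than counted from the separated molecules. The depth of the complex is no sharp number here: in a double-zeta basis close partners borrow each other's basis functions, and that lowers both the complex and the transition state by a few kcal/mol against the separated molecules. The product side comes next, with a reaction energy in electronic energy between the separate, relaxed molecules of the two sides at B3LYP-D3(BJ)/def2-SVP in the gas phase that comes to -45.8 kcal/mol.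

The first of the single-point levels is B3LYP/def2-SVP. The saddle point there has an 11.1 kcal/mol barrier in electronic energy above the separated molecules at B3LYP/def2-SVP//B3LYP-D3(BJ)/def2-SVP in the gas phase. Its counterpart for the whole step is a reaction energy in electronic energy between the separate, relaxed molecules of the two sides at B3LYP/def2-SVP//B3LYP-D3(BJ)/def2-SVP in the gas phase that comes to -35.5 kcal/mol. Set against B3LYP-D3(BJ)/def2-SVP, B3LYP/def2-SVP//B3LYP-D3(BJ)/def2-SVP raises the barrier, counted from the separated molecules, by 9.7 kcal/mol, both in electronic energy in the gas phase.

The second single-point level is PBE0-D3(BJ)/def2-SVP. On the same geometries the step has a 0.6 kcal/mol barrier in electronic energy above the separated molecules at PBE0-D3(BJ)/def2-SVP//B3LYP-D3(BJ)/def2-SVP in the gas phase. Beside it stands a 12.0 kcal/mol barrier in electronic energy above the complex of the two partners at PBE0-D3(BJ)/def2-SVP//B3LYP-D3(BJ)/def2-SVP in the gas phase. The product side comes with a reaction energy in electronic energy between the separate, relaxed molecules of the two sides at PBE0-D3(BJ)/def2-SVP//B3LYP-D3(BJ)/def2-SVP in the gas phase that comes to -54.7 kcal/mol. Set against B3LYP-D3(BJ)/def2-SVP, PBE0-D3(BJ)/def2-SVP//B3LYP-D3(BJ)/def2-SVP moves the barrier, counted from the separated molecules, by 0.7 kcal/mol, which counts as about the same, both in electronic energy in the gas phase.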